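I start with the drawings. The fluoro member pairs `O=[C:4]=[CH:1]F` with `[O:5]=[CH:2]CF`. The chloro member pairs `O=[C:4]=[CH:1]Cl` with the same aldehyde. What sits where? C4 is the central ketene carbon and carries only its oxygen. C1 is the end carbon of the ketene, with one hydrogen and one halogen. C2 is the aldehyde carbon, with one hydrogen and a fluoromethyl group. O5 is the aldehyde oxygen.

Next, the bonds. Two bonds form: C1-C2 and C4-O5. C1-C4 drops to a single bond, and C2-O5 drops to a single bond. I read the product `O=C1O[C@@H](CF)[C@H]1F` and count a four-membered ring. The chloro product is `O=C1O[C@H](CF)[C@@H]1Cl`, with the same ring.

Now the one change. The halogen on C1 is swapped, and everything else stays. That places the change directly on an atom of a forming bond. The fluoromethyl group on C2 is the same in both members, and I leave it there.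

What should the swap do? The forecaster pictured negative charge building on C1 at the transition state. It reasoned that fluorine would donate lone-pair density into the ketene. The forecaster thought this donation would stabilise the free ketene and repel the charge on C1, but the first idea is mistaken: fluorine destabilises a ketene, whose end carbon is already electron-rich. Chlorine should donate less through its lone pairs and should spread a neighbouring charge more comfortably. The forecaster concluded that the chloro member would have the lower barrier, and it committed to a definite gap in that direction.

Unless something else is named, an energy here is an electronic energy at ωB97M-V/def2-TZVP on geometries from B3LYP-D3(BJ)/def2-SVP in the gas phase, and a barrier is counted from the separated molecules. The blind forecast that the chloro member would have the lower barrier does not hold: the barrier in electronic energy above the separated molecules at ωB97M-V/def2-TZVP//B3LYP-D3(BJ)/def2-SVP in the gas phase for the chloro member, 18.2 kcal/mol, is higher than that for the fluoro member, 12.6 kcal/mol. Now the size of the gap. The blind forecast of 2.0 kcal/mol for the gap by which the chloro member would lie below the other, both barriers taken in electronic energy above the separated molecules at ωB97M-V/def2-TZVP//B3LYP-D3(BJ)/def2-SVP in the gas phase, came out 7.6 kcal/mol too large.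

I write the swap down from one member to the other. Fluoro to chloro on C1: the barrier in electronic energy above the separated molecules at ωB97M-V/def2-TZVP//B3LYP-D3(BJ)/def2-SVP in the gas phase of the chloro member lies 5.6 kcal/mol above that of the fluoro member.

I move on to the two transition states. The halogen sits on C1. The bond to ask about is C1-C2, and then C4-O5. The bond orders are of Wiberg's kind, in the IAO basis, at B3LYP-D3(BJ)/def2-SVP.

I take the fluoro member and set its two forming bonds side by side: at the transition state of the fluoro member, C4-O5 and C1-C2 are about equally far along. I repeat the check on the chloro member: C4-O5 and C1-C2 are about equally far along at the transition state of the chloro member.

Where on the path do these points stand? The transition state is early in both members.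

Now I compare member against member, bond by bond. The two members are about the same in the mean share of their change in bond order that the two forming bonds have made, the share of its change in bond order that C1-C2 has made, the share of its change in bond order that C4-O5 has made and the synchronicity, all at the transition state.

Where does each step end? I go to the closed rings. The reaction energy in electronic energy between the separate, relaxed molecules of the two sides at ωB97M-V/def2-TZVP//B3LYP-D3(BJ)/def2-SVP in the gas phase for the fluoro member, -45.2 kcal/mol, is lower than that for the chloro member, -38.5 kcal/mol.

One last look at the two barriers, on the geometries themselves. The barrier in electronic energy above the separated molecules at B3LYP-D3(BJ)/def2-SVP in the gas phase for the fluoro member, 8.7 kcal/mol, is lower than that for the chloro member, 13.9 kcal/mol.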